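`Fc1cccc([C:1]#[N+:2][O-:7])c1.C[C:4]1=[CH:3]C1`

Two bonds have to be made here: C1-C4 forms and O7-C3 forms. Nothing is broken outright. The reaction is `Fc1cccc([C:1]#[N+:2][O-:7])c1.C[C:4]1=[CH:3]C1>>C[C@@:4]12C[C@@H:3]1[O:7][N:2]=[C:1]2c1cccc(F)c1`.

The first partner, `Fc1cccc([C:1]#[N+:2][O-:7])c1`, carries a chain of three atoms, C1, N2 and O7, hanging off a ring that bears a fluorine. C1 is drawn with a triple bond to N2, N2 has a formal positive charge, and O7 a formal negative one. The second partner, `C[C:4]1=[CH:3]C1`, is a ring of three carbons with a double bond between C4, which bears the methyl group, and C3, which bears a hydrogen. In the product `C[C@@:4]12C[C@@H:3]1[O:7][N:2]=[C:1]2c1cccc(F)c1` the C1-N2 bond drops to a double bond, and the C4-C3 bond drops to a single bond. The small carbon ring is kept, and it now shares the C4-C3 edge with a new ring of five atoms. The methyl-bearing carbon ends up joined to C1, the other alkene carbon to O7.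

At the saddle point the reacting atoms form a ring of five atoms. That saddle point and the minima on both sides of it were optimised at B3LYP-D3(BJ)/def2-SVP in the gas phase; each further level is a single-point energy on those same structures.

What I want to know as a user of such numbers is plain. How high is the barrier? By how much does the figure differ when another level is named beside it? What does the dispersion term do to it?

One convention comes ahead of any energy: barriers are counted from the separated molecules; unless something else is named they are given in electronic energy, in the gas phase, at B3LYP-D3(BJ)/def2-SVP.

Start with the dispersion term: at B3LYP-D3(BJ)/def2-SVP, in electronic energy, the D3(BJ) dispersion term lowers the barrier, counted from the separated molecules, by 7.8 kcal/mol.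

Now the shifts, one level after another. For the second hybrid on the small basis, in electronic energy in the gas phase, the change from B3LYP-D3(BJ)/def2-SVP to PBE0-D3(BJ)/def2-SVP//B3LYP-D3(BJ)/def2-SVP moves the barrier, counted from the separated molecules, by 0.5 kcal/mol, which counts as about the same. For the next level, in electronic energy in the gas phase, the change from B3LYP-D3(BJ)/def2-SVP to ωB97M-V/def2-TZVP//B3LYP-D3(BJ)/def2-SVP raises the barrier, counted from the separated molecules, by 4.0 kcal/mol. For the remaining one, in electronic energy in the gas phase, the change from B3LYP-D3(BJ)/def2-SVP to ωB97X-D/6-311+G(d,p)//B3LYP-D3(BJ)/def2-SVP raises the barrier, counted from the separated molecules, by 4.2 kcal/mol.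

What, then, are the barriers themselves? For this addition, the barrier in electronic energy above the separated molecules in the gas phase, always with the saddle point and the minima on both sides as optimised at B3LYP-D3(BJ)/def2-SVP, comes to 7.8 kcal/mol at B3LYP-D3(BJ)/def2-SVP, 15.7 kcal/mol at B3LYP/def2-SVP, 8.3 kcal/mol at PBE0-D3(BJ)/def2-SVP, 11.8 kcal/mol at ωB97M-V/def2-TZVP and 12.1 kcal/mol at ωB97X-D/6-311+G(d,p).

The energy of the whole step is the other thing to ask about. At the geometry's own level the calculation finds a reaction energy in electronic energy between the separate, relaxed molecules of the two sides at B3LYP-D3(BJ)/def2-SVP in the gas phase that comes to -65.8 kcal/mol. With the dispersion term left off there is a reaction energy in electronic energy between the separate, relaxed molecules of the two sides at B3LYP/def2-SVP//B3LYP-D3(BJ)/def2-SVP in the gas phase that comes to -58.0 kcal/mol. The second hybrid has a reaction energy in electronic energy between the separate, relaxed molecules of the two sides at PBE0-D3(BJ)/def2-SVP//B3LYP-D3(BJ)/def2-SVP in the gas phase that comes to -72.6 kcal/mol. Next comes a reaction energy in electronic energy between the separate, relaxed molecules of the two sides at ωB97M-V/def2-TZVP//B3LYP-D3(BJ)/def2-SVP in the gas phase that comes to -72.9 kcal/mol. The series closes with a reaction energy in electronic energy between the separate, relaxed molecules of the two sides at ωB97X-D/6-311+G(d,p)//B3LYP-D3(BJ)/def2-SVP in the gas phase that comes to -70.1 kcal/mol.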